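`c1cncc([C@@H:2]([CH:6]=[CH2:3])[S:5][C:4]#[N:1])c1`

Start with what sits where. C2 carries a pyridine ring, the sulfur S5 and the vinyl group C6-C3, with C3 as its terminal methylene. S5 carries the cyano group, C4 bonded to N1, and N1 stands at the open end of that chain. The reaction as drawn is `c1cncc([C@@H:2]([CH:6]=[CH2:3])[S:5][C:4]#[N:1])c1>>c1cncc(/[CH:2]=[CH:6]/[CH2:3][N:1]=[C:4]=[S:5])c1`. As drawn, from left to right, this step is a [3,3]-sigmatropic rearrangement of an allylic cyanate or thiocyanate to an isocyanate or isothiocyanate.

Reading the two sides against each other, N1-C3 forms and S5-C2 breaks. C4-S5 rises to a double bond, C2-C6 rises to a double bond, N1-C4 drops to a double bond and C6-C3 drops to a single bond. The pyridine ring stays on C2 throughout. The atoms N1, C4, S5, C2, C6 and C3 make up a ring of six atoms at the transition state.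

From the structures, the forecaster reasoned that all these changes would run through a single cyclic transition state with no intermediate. The forecaster expected S5-C2 to change before N1-C3. It argued that the carbon-sulfur bond would be long and weak and that the pyridyl ring on C2 should help as that bond loosens. It thought the nitrogen end of the cyano group would be a poor nucleophile, so N1-C3 should lag. The forecaster expected a product more stable than the reactant and concluded that the transition state should lie roughly midway. The forecaster reasoned that the pyridyl ring on C2 should lower the barrier somewhat.

Now to the calculation: the level is B3LYP-D3(BJ)/def2-SVP in the gas phase and the energies are given in electronic energy, unless something else is named; a barrier is counted from the minimum at the reactant end of the path. The charges are IAO charges and the bond orders are of Wiberg's kind, in the IAO basis. The two bonds to follow along the path are N1-C3 and S5-C2.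

Where does the transition state lie? The transition state lies at 49% of the stretch of the path in which the bonds change. Look at N1-C3 and S5-C2 at this point: at 49% of the stretch of the path in which the bonds change the electronic energy at B3LYP-D3(BJ)/def2-SVP in the gas phase is 12.2 kcal/mol above the minimum at the reactant end of the path, with N1-C3 at 2.24 Å (bond order 0.24), S5-C2 at 2.66 Å (0.28).

How high is the climb? One answer is a 22.5 kcal/mol barrier in electronic energy above the minimum at the reactant end of the path at ωB97M-V/def2-TZVP//B3LYP-D3(BJ)/def2-SVP in the gas phase. The answer on the path itself is a 12.2 kcal/mol barrier in electronic energy above the minimum at the reactant end of the path at B3LYP-D3(BJ)/def2-SVP in the gas phase. The blind forecast of 24.0 kcal/mol for the barrier in electronic energy above the minimum at the reactant end of the path at B3LYP-D3(BJ)/def2-SVP in the gas phase came out 11.8 kcal/mol too high.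

On the place of the saddle point in the reaction, the blind forecast that the transition state would be central holds: judged by how far the bond changes have come at the transition state, 46% on average (under 40% early, over 60% late), the transition state is central; the per cent of the stretch says where it lies on the way, which is another measure.

Do S5-C2 and N1-C3 change together or one after the other? The blind forecast that S5-C2 would change before N1-C3 along the path holds: along the path S5-C2 changes before N1-C3. At the transition state, S5-C2 is further along than N1-C3. S5-C2 is half changed at 34% of the stretch of the path in which the bonds change, and N1-C3 is half changed at 64% of that stretch. The blind forecast that the path would run in one stage holds: the path runs in one stage.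

Next, look again at N1-C3 and S5-C2: at 76% of the stretch of the path in which the bonds change the electronic energy at B3LYP-D3(BJ)/def2-SVP in the gas phase is 2.4 kcal/mol above the minimum at the reactant end of the path, with N1-C3 at 1.68 Å (bond order 0.75), S5-C2 at 2.88 Å (0.06). At 76% of that stretch the path is not yet at its end: the energy there lies 18.9 kcal/mol above the minimum at the product end of the path. The calculation gives a reaction energy of -16.5 kcal/mol in electronic energy between the minima at the two ends of the path at B3LYP-D3(BJ)/def2-SVP in the gas phase. B3LYP-D3(BJ)/def2-SVP puts this step's reaction energy too low: on the same geometries ωB97M-V/def2-TZVP gives -7.4 kcal/mol.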